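Notes to self on the hydroxyl shift in `[OH:5][C@H:1]1[N:9]=[NH+:7][CH-:3]O1`. The reacting atoms at the saddle point form a ring of four atoms. The bonds that change run between C3, N7, N9, C1 and the migrating O5.

The labelled reactant is `O1[CH-:3][NH+:7]=[N:9][C@@H:1]1[OH:5]`. As drawn it is a five-membered ring holding one oxygen, two carbons and two nitrogens. C3 carries the formal negative charge, its neighbour N7 the formal positive charge, and N7 is double-bonded to N9. C1 sits between N9 and the ring oxygen and bears the hydroxyl group through O5. The labelled product is `O1[CH:3]([OH:5])[NH:7][N:9]=[CH:1]1`. Here the hydroxyl oxygen stands on C3, both formal charges are gone, and the double bond lies between N9 and C1.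

What must happen, read off the two drawings: C3-O5 forms and C1-O5 breaks, so the hydroxyl group moves across the ring from one carbon to the other. C1-N9 rises to a double bond, and N7-N9 drops to a single bond. The whole step is `O1[CH-:3][NH+:7]=[N:9][C@@H:1]1[OH:5]>>O1[CH:3]([OH:5])[NH:7][N:9]=[CH:1]1`.

The saddle point and the minima on both sides were optimised at B3LYP-D3(BJ)/def2-SVP; every other level is a single point on those geometries. Questions to settle: how high is the barrier for carrying O5 across, and by how much does the number differ from level to level?

Convention for the energies: barriers are counted from the minimum at the reactant end of the path; unless something else is named they are given in electronic energy, in the gas phase, at B3LYP-D3(BJ)/def2-SVP.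

For the climb at the geometry's own level the calculation finds a 41.5 kcal/mol barrier in electronic energy above the minimum at the reactant end of the path at B3LYP-D3(BJ)/def2-SVP in the gas phase. The reaction energy there comes out as a -28.0 kcal/mol reaction energy in electronic energy between the minima at the two ends of the path at B3LYP-D3(BJ)/def2-SVP in the gas phase.

Next level in line, with the basis set kept. The single points give a 41.8 kcal/mol barrier in electronic energy above the minimum at the reactant end of the path at B3LYP/def2-SVP//B3LYP-D3(BJ)/def2-SVP in the gas phase. As for the shift, set against B3LYP-D3(BJ)/def2-SVP, B3LYP/def2-SVP//B3LYP-D3(BJ)/def2-SVP moves the barrier, counted from the minimum at the reactant end of the path, by 0.4 kcal/mol, which counts as about the same, both in electronic energy in the gas phase. The two ends of the path are separated by a -27.9 kcal/mol reaction energy in electronic energy between the minima at the two ends of the path at B3LYP/def2-SVP//B3LYP-D3(BJ)/def2-SVP in the gas phase.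

Then the remaining level. Here the computed value is a 42.3 kcal/mol barrier in electronic energy above the minimum at the reactant end of the path at M06-2X/def2-TZVP//B3LYP-D3(BJ)/def2-SVP in the gas phase. The reaction energy is a -30.0 kcal/mol reaction energy in electronic energy between the minima at the two ends of the path at M06-2X/def2-TZVP//B3LYP-D3(BJ)/def2-SVP in the gas phase. For the shift of the barrier, set against B3LYP-D3(BJ)/def2-SVP, M06-2X/def2-TZVP//B3LYP-D3(BJ)/def2-SVP moves the barrier, counted from the minimum at the reactant end of the path, by 0.9 kcal/mol, which counts as about the same, both in electronic energy in the gas phase.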